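The trifluoromethyl member is drawn as `CC(C)[C:8]#[N+:6][O-:7].FC(F)(F)[C:5]#[CH:4]>>CC(C)[c:8]1[n:6][o:7][cH:4][c:5]1C(F)(F)F`, and the methoxy member as `CC(C)[C:8]#[N+:6][O-:7].CO[C:5]#[CH:4]>>CO[c:5]1[c:8](C(C)C)[n:6][o:7][cH:4]1`. As drawn, from left to right, either reaction is a 1,3-dipolar cycloaddition of a nitrile oxide to an alkyne.

One group separates the two structures: the substituent on C5 of the alkyne. In the trifluoromethyl member a carbon bearing three fluorine atoms is bonded to C5; in the methoxy member an oxygen atom bearing a methyl group is bonded to C5. The other reactant, identical in both members, is isopropyl nitrile oxide: an isopropyl group on C8, a triple bond C8-N6, and O7 on N6, with a formal positive charge on N6 and a formal negative charge on O7. The alkyne carbon C4 carries a hydrogen atom and is triple-bonded to C5. In both reactions two bonds form, C8-C5 and O7-C4, and no bond breaks as drawn; the triple bonds C8-N6 and C5-C4 stand as ring bonds in the products. The changed group sits directly on C5, a reacting atom and one end of the new bond C8-C5. Each product is an isoxazole, a ring of five atoms in the sequence C8, N6, O7, C4, C5, with the isopropyl group on C8, a hydrogen atom on C4 and the changed group on C5.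

Each structure is optimised at B3LYP-D3(BJ)/def2-SVP, and the harmonic frequencies are computed on it at the same level; the numbers compared are barriers at B3LYP-D3(BJ)/def2-SVP in the gas phase; the zero of both barriers is the separated molecules; which barrier is the lower is said only for gaps over 1.0 kcal/mol; 298.15 K and 1 atm, ideal gas, are the conditions of the free energies; two freely moving molecules have become one body at the saddle point, which trades translation and rotation for vibration, and the free energy counts this trade where the electronic energy does not. In electronic energy the barrier is 4.7 kcal/mol for the trifluoromethyl member and 9.8 kcal/mol for the methoxy member; the trifluoromethyl member's is the lower by 5.1 kcal/mol. The barriers in free energy are 17.8 kcal/mol for the trifluoromethyl member and 22.8 kcal/mol for the methoxy member; the trifluoromethyl member's is the lower by 5.0 kcal/mol. Going from electronic energy to free energy, the barrier of the trifluoromethyl member moves by +13.1 kcal/mol, that of the methoxy member by +13.0 kcal/mol; the gap between the two, counted as the methoxy member's barrier less the trifluoromethyl member's, changes from +5.1 kcal/mol to +5.0 kcal/mol, by 0.1 kcal/mol. Taking the counted pairs of the class together, 182 pairs of 139 reactions, by size, the median move is 12.2 kcal/mol for a barrier and 0.6 kcal/mol for a gap, and eight gaps of ten move by 1.2 kcal/mol or less; among the 99 pairs with a called gap in electronic energy the order is the same in free energy for 81, the other way round for 1 and too close to call for 17; the count takes in this pair too. For a further pair of this class, the gap in free energy is usually found within 1.2 kcal/mol of the gap in electronic energy; against a gap's 0.6 kcal/mol, a barrier's own median move is 12.2 kcal/mol: twice as much or more; these numbers are on the change of the kind of energy alone, not on how true the harmonic treatment is. Worked on this pair: a move of 0.1 kcal/mol, within the allowance of 1.2 kcal/mol; the pair's order holds: the trifluoromethyl member has the lower barrier in electronic energy and in free energy.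

How often such an estimate holds was counted on some computed cases of the class; for further cases it may hold less often.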